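The bonds to be made and broken stand in the step as drawn: `C/[CH:6]=[CH:4]/[CH:9]=[CH2:1].C[C:5](C(=O)C(F)(F)F)=[CH2:2]>>C[C@H:6]1[CH:4]=[CH:9][CH2:1][CH2:2][C@@:5]1(C)C(=O)C(F)(F)F`. Two bonds form, C1-C2 and C6-C5, and none is drawn as breaking. C2-C5 drops to a single bond, C4-C6 drops to a single bond, C1-C9 drops to a single bond, and C9-C4 rises to a double bond. A ring of six carbons closes in the product, with a methyl group on C6, and a methyl group and the trifluoroacetyl group on C5. The step drawn here, read from left to right, is a Diels-Alder reaction.

We need a saddle point for this, and the one on our board is optimised at B3LYP-D3(BJ)/def2-SVP, as are the minima on both sides. At the saddle point the reacting atoms form a ring of six atoms, and its shape is endo, with the trifluoroacetyl carbonyl group s-cis to the reacting C2-C5 double bond. All the other levels we discuss are single points on those structures. That leaves two open questions. What does each level do to the barrier, counted against the geometry's own level? And how high is the barrier at each of them?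

Before we write any energy, one convention: unless the sentence names something else, read every energy as electronic energy at B3LYP-D3(BJ)/def2-SVP in the gas phase and every barrier as measured from the separated molecules. We take the shifts one level at a time, one functional after another, and within a functional one basis set after another. We start with M06-2X/6-311+G(d,p): in electronic energy in the gas phase, the change from B3LYP-D3(BJ)/def2-SVP to M06-2X/6-311+G(d,p)//B3LYP-D3(BJ)/def2-SVP raises the barrier, counted from the separated molecules, by 5.0 kcal/mol. Keeping the name of that functional on the board, we write M06-2X/def2-TZVP underneath: in electronic energy in the gas phase, the change from B3LYP-D3(BJ)/def2-SVP to M06-2X/def2-TZVP//B3LYP-D3(BJ)/def2-SVP raises the barrier, counted from the separated molecules, by 7.5 kcal/mol. Then a different functional, PBE0-D3(BJ)/def2-TZVP, on its own line: in electronic energy in the gas phase, the change from B3LYP-D3(BJ)/def2-SVP to PBE0-D3(BJ)/def2-TZVP//B3LYP-D3(BJ)/def2-SVP raises the barrier, counted from the separated molecules, by 2.7 kcal/mol. The last name on the board comes with two basis sets. We begin that pair with ωB97X-D/def2-SVP: in electronic energy in the gas phase, the change from B3LYP-D3(BJ)/def2-SVP to ωB97X-D/def2-SVP//B3LYP-D3(BJ)/def2-SVP raises the barrier, counted from the separated molecules, by 3.8 kcal/mol. Its partner is ωB97X-D/def2-TZVP: in electronic energy in the gas phase, the change from B3LYP-D3(BJ)/def2-SVP to ωB97X-D/def2-TZVP//B3LYP-D3(BJ)/def2-SVP raises the barrier, counted from the separated molecules, by 8.4 kcal/mol.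

With the shifts written down, how high do the barriers themselves stand, in that same order? Keeping the structures of the saddle point and of the minima on both sides as B3LYP-D3(BJ)/def2-SVP gave them, the barrier in electronic energy above the separated molecules in the gas phase is 7.0 kcal/mol at B3LYP-D3(BJ)/def2-SVP, 12.0 kcal/mol at M06-2X/6-311+G(d,p), 14.5 kcal/mol at M06-2X/def2-TZVP, 9.7 kcal/mol at PBE0-D3(BJ)/def2-TZVP, 10.8 kcal/mol at ωB97X-D/def2-SVP and 15.4 kcal/mol at ωB97X-D/def2-TZVP.

Now the reaction energies, in the same order of levels. We begin with a reaction energy of -39.6 kcal/mol at B3LYP-D3(BJ)/def2-SVP in the gas phase, in electronic energy, between the separate, relaxed molecules of the two sides. Beside it goes a reaction energy of -42.4 kcal/mol at M06-2X/6-311+G(d,p)//B3LYP-D3(BJ)/def2-SVP in the gas phase, in electronic energy, between the separate, relaxed molecules of the two sides. Then comes a reaction energy of -39.3 kcal/mol at M06-2X/def2-TZVP//B3LYP-D3(BJ)/def2-SVP in the gas phase, in electronic energy, between the separate, relaxed molecules of the two sides. Our fourth entry is a reaction energy of -42.2 kcal/mol at PBE0-D3(BJ)/def2-TZVP//B3LYP-D3(BJ)/def2-SVP in the gas phase, in electronic energy, between the separate, relaxed molecules of the two sides. The fifth is a reaction energy of -48.3 kcal/mol at ωB97X-D/def2-SVP//B3LYP-D3(BJ)/def2-SVP in the gas phase, in electronic energy, between the separate, relaxed molecules of the two sides. We close the column with a reaction energy of -40.2 kcal/mol at ωB97X-D/def2-TZVP//B3LYP-D3(BJ)/def2-SVP in the gas phase, in electronic energy, between the separate, relaxed molecules of the two sides.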